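The bonds to make and the bonds to take down in order, all by atom label, start from this scheme: `N#CC[N:8]=[N+:2]=[N-:6].CC[C:4]#[C:9]C(=O)OC>>CC[c:4]1[n:8](CC#N)[n:2][n:6][c:9]1C(=O)OC`. The step drawn here, read from left to right, is a 1,3-dipolar cycloaddition of an azide to an alkyne. To make: N8-C4 and N6-C9, the two new bonds. Nothing is broken outright, and every old link between the reacting atoms survives into the product; what changes on N8-N2, N2-N6 and C4-C9 is bond order.

Azide side: N8 is the nitrogen that carries the substituent, a methylene group bearing a cyano group. N2 is the central nitrogen, drawn with the formal plus charge. N6 is the terminal nitrogen, drawn with the formal minus charge and bonded to nothing else. N8-N2 and N2-N6 are both drawn as double bonds in the azide.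

Alkyne side: C4-C9 is the triple bond, inside the chain, so neither carbon carries a hydrogen. C4 bears an ethyl group. C9 bears a methyl ester, attached through its carbonyl carbon.

The pairing as drawn puts the substituted nitrogen N8 on the ethyl-bearing C4, and the bare terminal N6 on the ester-bearing C9. The cyano group, the ethyl group and the ester group come through untouched.

New in the product is the five-membered ring closed by those two bonds, drawn with no formal charges. N8 now bears the methylene group, N2 and C4; C9 bears the ester group, N6 and C4.

Counted from the separated molecules: electronic energies, gas phase, geometries from B3LYP-D3(BJ)/def2-SVP throughout. -2.9 kcal/mol: by so much this step's barrier moves from M06-2X/def2-TZVP, 20.4 kcal/mol, to ωB97M-V/def2-TZVP, 17.5 kcal/mol. Of its class 125 steps are computed alike: for them that move has a median of -2.7 kcal/mol, and eight of ten lie between -3.2 kcal/mol and -2.3 kcal/mol: this step lies inside that span. What to allow for on a next step of this class computed alike: 0.5 kcal/mol around the barrier at M06-2X/def2-TZVP with the class's median added, as in eight of ten or more of these steps. Tried on this step: 17.7 kcal/mol expected, 17.5 kcal/mol found at ωB97M-V/def2-TZVP: off by 0.2 kcal/mol, inside the allowance.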